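`[Ru:4]<-1(<-[CH2:3]=[CH:1]1C[C@@H]1[C@H]([C@@H](C=C(C1)C(O)=O)OC(C)C)NC(=O)C)([Cl:2])(<-[C]1N(CCN1c1c(cc(cc1C)C)C)c1c(cc(C)cc1C)C)([Cl:6])=[CH:5]C`

A: The organic partner is a cyclohexene carboxylic acid with an acetamido group, an isopropoxy group and an allyl arm, and the alkene at the end of that arm, C1-C3, sits side-on on Ru4.

B: Does the metal carry a carbon partner as well?

A: Yes, an ethylidene, with C5 doubly bonded to Ru4. Here is the whole step, from the alkene complex to the ruthenacyclobutane: `[Ru:4]<-1(<-[CH2:3]=[CH:1]1C[C@@H]1[C@H]([C@@H](C=C(C1)C(O)=O)OC(C)C)NC(=O)C)([Cl:2])(<-[C]1N(CCN1c1c(cc(cc1C)C)C)c1c(cc(C)cc1C)C)([Cl:6])=[CH:5]C>>[Ru:4]1([C@@H:1](C[C@@H]2[C@@H](NC(C)=O)[C@H](OC(C)C)C=C(C(O)=O)C2)[CH2:3][C@@H:5]1C)([Cl:2])([Cl:6])<-[C]1N(c2c(C)cc(cc2C)C)CCN1c1c(cc(cc1C)C)C`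

B: What kind of event is this?

A: What happens here is a cycloaddition of a bound alkene to a ruthenium-carbon double bond.

B: Which atoms take part?

A: As drawn, C5-C3 forms; the side-on hold of the alkene gives way to a bond from C1 to Ru4. The new ring holds Ru4, C1, C3 and C5.

B: What else sits on the metal?

A: At the start Ru4 holds a dimesityl imidazolidinylidene carbene and two chloride ligands. The complex was taken as a singlet at all three points. Behind both geometries and energies stands the neural network potential OrbMol v2; OrbMol v2 was fitted to ωB97M-V/def2-TZVPD, and a small network taught at this level on like steps corrected both geometries and energies.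

B: The drawing leaves the shape open. How far apart are the carbons of the new bond when the path crosses its saddle point?

A: C5-C3 is 2.10 Å at the saddle point and 1.58 Å after the step. Ru4-C1 is 2.15 Å at the saddle point and 1.94 Å after the step.

B: What happens to the alkene carbons along the way?

A: At the transition state C1-C3 stands at 1.41 Å; it is 1.36 Å before the step and 1.59 Å after the step.

B: And the bond from the metal to the ethylidene carbon?

A: Before the step Ru4-C5 is 1.82 Å, at the transition state 1.85 Å, after the step 1.96 Å. The angle C5-Ru4-C1 moves from 112° before the step to 98° in the transition structure and to 89° after the step.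

B: Where does C3 finish relative to the metal?

A: At the end C3 is within reach of Ru4, a contact that is not drawn. At the saddle point Ru4-C3 is 2.27 Å, after the step 2.20 Å.

B: Do the chlorides move out of their line?

A: Before the step the angle Cl2-Ru4-Cl6 is 176°, at the saddle point 177°, after the step 179°.

B: What does the energy profile look like?

A: Barriers are counted from the starting form, as gas-phase electronic energy. The forward path crosses a barrier that comes to 1.8 kcal/mol. The path was traced from a single starting conformer. The same profile gives 11.2 kcal/mol for the reverse step.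

B: Where does it finish?

A: The step ends 9.4 kcal/mol below its start. In one direction, forward or back, the barrier is near the method's error. Zero-point energy is left out of the electronic energies.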